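What stands on the reacting atoms as drawn in `[F:6][C:3][F:1].N#CC[C:9]#[C:5]C(F)(F)F>>N#CC[C:9]1=[C:5](C(F)(F)F)[C:3]1([F:6])[F:1]`? The carbene carbon C3 carries two fluorine atoms, F6 and F1, and nothing else. In the alkyne, C9 and C5 are joined by the triple bond and carry different groups. C9 bears a methylene group, and that methylene carbon bears a cyano group. C5 bears a trifluoromethyl group, with its three fluorine atoms one carbon away from C5.

The step drawn here, read from left to right, is an addition of a singlet carbene to an alkyne (a cyclopropene forms).

Which bonds change between these atoms? Two bonds form, C3-C9 and C3-C5. The single carbon C3 of the carbene thereby binds both alkyne carbons. C9-C5 is drawn triple in the alkyne and double in the product.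

What is new in the product? It holds a three-membered ring of C3, C9 and C5. In that ring C3 bears both fluorine atoms, C9 bears the methylene group with its cyano group, and C5 bears the trifluoromethyl group.

The geometries come from B3LYP-D3(BJ)/def2-SVP; the barriers, electronic energies in the gas phase, count from the separated molecules.

10.5 kcal/mol at M06-2X/def2-TZVP, 11.8 kcal/mol at ωB97M-V/def2-TZVP: this step's barrier moves by +1.3 kcal/mol between the two.

In its class the 112 steps computed alike have a median move of +1.6 kcal/mol; eight of ten of those steps lie between +1.0 kcal/mol and +1.9 kcal/mol: this step lies inside that span.

Take what M06-2X/def2-TZVP gives for the barrier of a next step computed alike, add the class's median, and the result estimates the ωB97M-V/def2-TZVP barrier within an allowance of 0.6 kcal/mol: no fewer than eight of ten counted steps lay within the allowance.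

The bare distance between this step's two barriers is 1.3 kcal/mol; adding the median gives 12.1 kcal/mol and leaves 0.3 kcal/mol: within the allowance.

This step belongs to the 112 steps counted.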